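`N[c:2]1o[cH:8][c:7](O)[c:6]1O`

Which bonds have to be made and broken between C2, C6, C7 and C8 in `N[c:2]1o[cH:8][c:7](O)[c:6]1O>>N[C@:2]12O[C@H:8]1[C:7](O)=[C:6]2O`? The steps classed with this one are steps that start from one molecule, taken from a public data set and computed anew; they share one pattern of bonds with it: a carbon-carbon bond forms, an aromatic carbon-carbon bond becomes a double bond, two aromatic carbon-carbon bonds become single bonds and two aromatic carbon-oxygen bonds become single bonds. Of a structure only the changing bonds, and which of them have an atom in common, decide on membership; 10 non-hydrogen atoms is the largest member's size. Begin with the one bond that you have to make: C2-C8 forms. What links these two carbons in the reactant as drawn? The ring oxygen, bonded to each of them. You are looking at a furan, a five-membered ring of four carbons and one oxygen, and C6 and C7 complete the path round it from C2 to C8. What does each carbon carry? C2 bears an amino group, C6 and C7 each bear a hydroxyl group, and C8 bears a hydrogen. Which bonds between these carbons break? None of them, as drawn. C2-C6 and C7-C8 each drop to a single bond, and C6-C7 rises to a double bond. What do you get? A bicyclic molecule, in which the new bond is shared by a three-membered ring, made of two carbons and the oxygen, and a four-membered ring of carbons. C2 now bears the amino group, the oxygen, C6 and C8, while C8 bears its hydrogen, the oxygen, C2 and C7. One level throughout, B3LYP-D3(BJ)/def2-SVP, gas phase, geometries and harmonic frequencies included; in this class one molecule passes through the saddle point; each barrier is taken from the minimum at the reactant end of the path. The zero-point energy is the vibrational energy left at absolute zero; the saddle point's share less the starting point's is added to the electronic barrier. This step's barrier: 78.9 kcal/mol in electronic energy, 76.6 kcal/mol with zero-point energy; the correction is -2.3 kcal/mol. Four in five of 57 counted steps of the class show a correction from -3.2 kcal/mol to -2.1 kcal/mol, median -2.8 kcal/mol; this step's correction lies inside that range. On a further step of the class take 2.8 kcal/mol off the electronic barrier and keep a margin of 0.7 kcal/mol: that held in at least four of five counted steps. 78.9 kcal/mol less 2.8 kcal/mol leaves 76.1 kcal/mol; computed: 76.6 kcal/mol; the gap, 0.5 kcal/mol, lies inside the margin.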